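`CC(=O)[C:5]#[N+:1][O-:2].CS[C:6](C)=[CH2:8]`

Let us start with the bonds. C5-C6 forms and O2-C8 forms; these are the two new bonds, and nothing in the drawn structures breaks outright. Look at the two molecules you have in hand. One is `CC(=O)[C:5]#[N+:1][O-:2]`, in which C5 carries an acetyl group and is joined to N1, which in turn is joined to O2. N1 is drawn with a positive formal charge and O2 with a negative one. The other is `CS[C:6](C)=[CH2:8]`, where C6 bears a methyl group and a methylthio group, and C8 is a plain methylene end.

What happens to the bonds that lie between the new ones? C5-N1 drops to a double bond, as drawn, and C6-C8 drops to a single bond. The product is `CS[C@:6]1(C)[C:5](C(C)=O)=[N:1][O:2][CH2:8]1`. Note where the groups end up: the carbon with the methylthio group is attached to C5, and the methylene end is attached to O2. At the saddle point the reacting atoms form a ring of five atoms.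

Now you can ask the questions that the drawing leaves open. How high is the barrier for this step? How far does that number depend on the level at which it is evaluated? A word on how the numbers are obtained: the saddle point and the minima on both sides were optimised at B3LYP-D3(BJ)/def2-SVP, and every other level is a single point on those geometries. As for conventions, energies are given in electronic energy at B3LYP-D3(BJ)/def2-SVP in the gas phase, unless something else is named, and a barrier is counted from the separated molecules.

At the level of the geometries the climb comes out as a barrier of 13.6 kcal/mol in electronic energy above the separated molecules at B3LYP-D3(BJ)/def2-SVP in the gas phase. On the product side you find a reaction energy of -44.9 kcal/mol in electronic energy between the separate, relaxed molecules of the two sides at B3LYP-D3(BJ)/def2-SVP in the gas phase.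

Which level comes next? Keep the basis set and take the name beside it, for which the single points yield a barrier of 18.2 kcal/mol in electronic energy above the separated molecules at ωB97X-D/def2-SVP//B3LYP-D3(BJ)/def2-SVP in the gas phase. As a difference, set against B3LYP-D3(BJ)/def2-SVP, ωB97X-D/def2-SVP//B3LYP-D3(BJ)/def2-SVP raises the barrier, counted from the separated molecules, by 4.5 kcal/mol, both in electronic energy in the gas phase.

Now turn to the three levels that share the other basis set. Take PBE0-D3(BJ)/def2-TZVP to begin with, where the result is a barrier of 17.8 kcal/mol in electronic energy above the separated molecules at PBE0-D3(BJ)/def2-TZVP//B3LYP-D3(BJ)/def2-SVP in the gas phase. For the difference, set against B3LYP-D3(BJ)/def2-SVP, PBE0-D3(BJ)/def2-TZVP//B3LYP-D3(BJ)/def2-SVP raises the barrier, counted from the separated molecules, by 4.1 kcal/mol, both in electronic energy in the gas phase.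

And the second of the three? Its single points put the saddle point at a barrier of 19.8 kcal/mol in electronic energy above the separated molecules at ωB97M-V/def2-TZVP//B3LYP-D3(BJ)/def2-SVP in the gas phase. Here set against B3LYP-D3(BJ)/def2-SVP, ωB97M-V/def2-TZVP//B3LYP-D3(BJ)/def2-SVP raises the barrier, counted from the separated molecules, by 6.2 kcal/mol, both in electronic energy in the gas phase. The matching value for the whole step is a reaction energy of -50.3 kcal/mol in electronic energy between the separate, relaxed molecules of the two sides at ωB97M-V/def2-TZVP//B3LYP-D3(BJ)/def2-SVP in the gas phase.

One level remains, and it returns a barrier of 23.4 kcal/mol in electronic energy above the separated molecules at M06-2X/def2-TZVP//B3LYP-D3(BJ)/def2-SVP in the gas phase. For this one, set against B3LYP-D3(BJ)/def2-SVP, M06-2X/def2-TZVP//B3LYP-D3(BJ)/def2-SVP raises the barrier, counted from the separated molecules, by 9.8 kcal/mol, both in electronic energy in the gas phase.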